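`C[C@@H:2]1[N:4]=[N:9][CH2:1][CH:6]=[C:7]1Br>>C/[CH:2]=[C:7](/Br)[CH:6]=[CH2:1].[N:4]#[N:9]`

`C[Si](C)(C)O[C:7]1=[CH:6][CH2:1][N:9]=[N:4][C@H:2]1C>>C[Si](C)(C)O/[C:7](=[CH:2]/C)[CH:6]=[CH2:1].[N:4]#[N:9]`

Each of the two reactions drawn here, read from left to right, is a retro-Diels-Alder loss of dinitrogen from a 3,6-dihydropyridazine to a diene.

Both reactions start from the same ring skeleton. Each reactant is a six-membered ring with two neighbouring nitrogens joined by a double bond and one carbon-carbon double bond elsewhere. Going round the ring, C2 carries a methyl group and is bonded to N4, N4 is double-bonded to N9, N9 is bonded to the methylene carbon C1, C1 is bonded to C6, C6 is double-bonded to C7, and C7 closes the ring to C2. In both the bromo member and the trimethylsiloxy member, C2-N4 and C1-N9 break, which opens the ring at both carbon-nitrogen links. N9-N4 rises to a triple bond and leaves as dinitrogen. On the carbon chain, C2-C7 rises to a double bond, C6-C1 rises to a double bond, and C7-C6 drops to a single bond. The one change between the members is the group on C7: a bromine atom in the bromo member, a trimethylsilyl group linked through oxygen in the trimethylsiloxy member. C7 itself is an end of neither breaking bond; it stands next to C2, an end of the breaking bond C2-N4. The products are dinitrogen and a four-carbon diene, with the methyl group on C2, the varied group on C7 and C1 as the terminal methylene.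

A gap is called only where it is larger than 1.0 kcal/mol; the zero of both barriers is the reactant at its lowest located minimum; electronic energy and the level B3LYP-D3(BJ)/def2-SVP apply to every barrier here; the energies in both media rest on the geometries optimised in the gas phase.

The barriers in the gas phase are 13.1 kcal/mol for the bromo member and 14.6 kcal/mol for the trimethylsiloxy member; the gap is 1.5 kcal/mol, and the lower barrier is the bromo member's.

For the bromo member the barrier in a conductor-like polarizable continuum model of acetonitrile is 14.8 kcal/mol, for the trimethylsiloxy member it is 16.4 kcal/mol; the gap is 1.6 kcal/mol, and the lower barrier is the bromo member's.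

The barriers move by +1.7 kcal/mol for the bromo member and by +1.8 kcal/mol for the trimethylsiloxy member between the gas phase and the conductor-like model of acetonitrile; the gap between the two, counted as the trimethylsiloxy member's barrier less the bromo member's, changes from +1.5 kcal/mol to +1.6 kcal/mol, by 0.1 kcal/mol.

Taking the counted pairs of the class together, 315 pairs of 253 reactions, barriers move by 1.9 kcal/mol in the median, gaps by 0.4 kcal/mol, each taken without its sign; in eight of ten pairs the gap moves by 0.8 kcal/mol at most; where the gap is called in the gas phase, in 144 pairs, the order holds in the conductor-like model of acetonitrile in 124, turns in 1 and is too close to call in 19; the count takes in this pair too.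

When a further pair of the class is taken up, the gap in the gas phase carries over to the conductor-like model of acetonitrile as it is, within 0.8 kcal/mol in eight cases of ten; a single barrier is another matter: its median move, 1.9 kcal/mol, is at least twice the gap's, 0.4 kcal/mol; how true the continuum model is lies outside these numbers.

Worked on this pair: a move of 0.1 kcal/mol, within the allowance of 0.8 kcal/mol; and the order stands: the lower barrier is the bromo member's in the gas phase and in the conductor-like model of acetonitrile.

How often such an estimate holds was counted on some computed cases of the class; for further cases it may hold less often.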